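We write the structures large on the board, leave every number aside for now, and begin with what a first glance takes in: `COC(=O)[C:4](C)=[N+:9]=[N-:7].C[C:1]#[C:2]c1ccco1>>COC(=O)[C@:4]1(C)[N:9]=[N:7][C:2](c2ccco2)=[C:1]1C`. The forecaster pictured a single transition state in which C4-C1 and N7-C2 would both form.

The step drawn here, read from left to right, is a 1,3-dipolar cycloaddition of a diazo compound to an alkyne.

Partner A is `COC(=O)[C:4](C)=[N+:9]=[N-:7]`, which bears C4, N7 and N9, and partner B is `C[C:1]#[C:2]c1ccco1`, which bears C1 and C2. Let us read the drawing slowly. Partner A has a chain of three atoms, C4, N9 and N7, with a positive formal charge on N9 and a negative one on N7. C4 also bears a methyl group and the ester group. In partner B a triple bond joins C1 and C2, C1 bears a methyl group, and C2 bears the furan ring. In the drawn product C4 is bonded to C1 and N7 is bonded to C2. A ring of five atoms closes through C4, N9, N7, C2 and C1, and C4 is now a quaternary carbon.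

The forecaster reasoned that the ester group would make the dipole electron-poor. It argued that the filled orbital of the dipole and the empty orbital of the alkyne should control the step. It reasoned that the furan ring should polarize the alkyne. The forecaster expected the larger coefficient of that empty orbital on C1, the carbon remote from the furan ring. From that coefficient it expected C4-C1 to be the shorter of the two forming bonds at the saddle point.

The height of the climb came next. The forecaster reasoned that an alkyne should react somewhat less readily than an alkene because the forming ring would have to bend the linear alkyne. It expected the new quaternary centre at C4 to add a further cost. The methyl groups on C4 and C1 were expected to raise the barrier a little. The forecaster judged that these costs would lead to one figure for the climb above the weakly bound complex. It assumed that both forming distances would still be long at the saddle point. It concluded that the transition state would be central.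

Now we take up the climb itself. Here the level is ωB97M-V/def2-TZVP//B3LYP-D3(BJ)/def2-SVP in the gas phase, energies are told in electronic energy and a barrier is measured from the complex of the two partners, save where something else is named. For this step the calculation gives a barrier of 26.4 kcal/mol at ωB97M-V/def2-TZVP//B3LYP-D3(BJ)/def2-SVP in the gas phase, in electronic energy, above the complex of the two partners. The blind forecast of 22.0 kcal/mol for the barrier in electronic energy above the complex of the two partners at ωB97M-V/def2-TZVP//B3LYP-D3(BJ)/def2-SVP in the gas phase turned out 4.4 kcal/mol too low. Over the whole path we have a -40.6 kcal/mol reaction energy at ωB97M-V/def2-TZVP//B3LYP-D3(BJ)/def2-SVP in the gas phase, in electronic energy, between the minima at the two ends of the path.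

Next we want a yardstick for the two new bonds. The finished ring has C4-C1 at 1.51 Å at the product end of the path and N7-C2 at 1.44 Å. How far apart are the reacting ends at the top of the climb? Between the two carbons, the optimised structure has C4-C1 at 2.27 Å at the transition state. The forecast of 2.22 Å for C4-C1 turned out 0.05 Å too short, which counts as a hit. Across the other gap we find N7-C2 at 2.24 Å. The forecast of 2.50 Å for N7-C2 turned out 0.26 Å too long.

Distances are one measure, and electrons give us another. By bond order is meant the Wiberg bond order in the IAO basis, by charge the IAO charge, at B3LYP-D3(BJ)/def2-SVP. The bond order of C4-C1 at the transition state, 0.29, and that of N7-C2, 0.28, are about the same. What remains of the bonds inside the two partners? The computed structure carries a bond order of 1.22 for C4-N9 at the transition state, a bond order of 2.36 for C1-C2 and a bond order of 2.31 for N9-N7.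

We can also follow the charge. The carbon end of partner A carries -0.11 e on C4 at the reactant end of the path and -0.02 e on C4 at the transition state. The terminal nitrogen carries -0.10 e on N7 at the reactant end of the path and -0.04 e on N7 at the transition state. Counted over whole molecules, partner A has given up 0.09 e of charge at the transition state, and partner B has taken up 0.09 e of charge at the transition state.

That leaves the look of the saddle point on the path. Along the path the bonds change in one stage. C4-C1 stands at 30% of its change in bond order at the transition state, and N7-C2 stands at 26% of its change in bond order. The two forming bonds have made 28% of their change in bond order on average, with a synchronicity of 0.93 at the transition state. The blind forecast that the transition state would be central does not hold: the saddle point is early.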